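The bonds to change in `C[CH:9]=[C:1]=O.CC(C)[CH:4]=[C:2]=O>>CC(C)[C@@H:4]1[C:1](=O)[C@@H:9](C)[C:2]1=O`: C9-C2 and C1-C4 form, and C9-C1 and C4-C2 each drop to a single bond. As drawn, from left to right, this step is a [2+2] cycloaddition of two ketenes to a cyclobutane-1,3-dione. Each new bond joins the substituted end of one ketene to the central carbon of the other. The molecule `C[CH:9]=[C:1]=O` carries a methyl group and one hydrogen on C9, and its central carbon C1 is bonded to C9 and to an oxygen. The molecule `CC(C)[CH:4]=[C:2]=O` carries an isopropyl group and one hydrogen on C4, and its central carbon C2 is bonded to C4 and to an oxygen. In `CC(C)[C@H:4]1[C:2](=O)[C@H:9](C)[C:1]1=O` the new ring has four carbons, with C1 and C2 opposite each other as ketone carbons, each bonded to C9, to C4 and to an oxygen. C9 and C4 are now saturated ring carbons and stereocentres, each configured as drawn. On geometries from B3LYP-D3(BJ)/def2-SVP throughout: electronic energies in the gas phase, with barriers from the separated molecules. This step's barrier is 19.5 kcal/mol at M06-2X/def2-TZVP and 18.4 kcal/mol at ωB97M-V/def2-TZVP: it moves by -1.1 kcal/mol. In its class 51 steps are computed alike, median move -0.4 kcal/mol; eight of ten are found in the span from -1.4 kcal/mol to +0.1 kcal/mol: this step lies inside that span. A small median move, -0.4 kcal/mol: the allowance is what to mind; the ωB97M-V/def2-TZVP barrier of a next step computed alike is estimated from its M06-2X/def2-TZVP barrier by adding the class's median, and 1.0 kcal/mol is the allowance: for eight of ten or more of the counted steps the allowance was enough. Two distances for this step: 1.1 kcal/mol between its barriers at M06-2X/def2-TZVP and at ωB97M-V/def2-TZVP as they stand, 0.7 kcal/mol once the median is added (19.1 kcal/mol): the latter is within the allowance. The 51 steps counted do not include this step.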